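`COC(=O)[N-:1]/[N+:8](C)=[N:4]/C.C[C:9]#[CH:5]`

Student: How does this ring get put together, bond by bond?

Tutor: The bonds to make are N4-C9 and N1-C5, and the reaction as drawn is `COC(=O)[N-:1]/[N+:8](C)=[N:4]/C.C[C:9]#[CH:5]>>COC(=O)[N:1]1[N:8](C)[N:4](C)[C:9](C)=[CH:5]1`. Nothing has to be broken outright: no atom leaves, and every atom of both partners ends up in the one molecule on the right. Two bonds change as drawn: N4-N8 drops to a single bond, and C9-C5 drops to a double bond.

Read the left-hand molecule along its chain of three nitrogens. N1 carries the ester group and the formal negative charge. N8 stands in the middle, with a methyl group and the formal positive charge. N4, at the other end, carries a methyl group and is double-bonded to N8. In the other molecule, C9 carries a methyl group and C5 carries one hydrogen, with a triple bond between them. So N4 is to meet the methyl-bearing carbon C9, and N1 the hydrogen-bearing carbon C5.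

The molecule on the right holds a five-membered ring. In that ring N1, N8 and N4 stand in a row, closed by C9 and C5. The ester group stays on N1, and N8 and N4 each keep their methyl group.

As drawn, from left to right, this step is a 1,3-dipolar cycloaddition of an azimine to an alkyne.

Several things are open, and we will take them one at a time, going from the left-hand side of the reaction to the right-hand side. One convention for what comes: energies are given in electronic energy at B3LYP-D3(BJ)/def2-SVP in the gas phase, unless something else is named, and a barrier is counted from the complex of the two partners. Another: bond orders are Wiberg bond orders in the IAO basis and charges are IAO charges.

How many stages does the path have? The path has a single stage.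

Where does the transition state lie? The transition state lies at 42% of the stretch of the path in which the bonds change. Judged by how far the bond changes have come, the transition state is early.

What do N4-C9 and N1-C5 look like at that point? 42% into the stretch of the path in which the bonds change, the electronic energy at B3LYP-D3(BJ)/def2-SVP in the gas phase stands at 15.1 kcal/mol above the complex of the two partners; N4-C9 is 2.24 Å long (bond order 0.31), N1-C5 is 2.07 Å long (0.35).

How high is the barrier? The calculation arrives at a 15.1 kcal/mol barrier in electronic energy above the complex of the two partners at B3LYP-D3(BJ)/def2-SVP in the gas phase. Beside it stands a 20.3 kcal/mol barrier in electronic energy above the complex of the two partners at ωB97M-V/def2-TZVP//B3LYP-D3(BJ)/def2-SVP in the gas phase.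

And further along the path, what do N4-C9 and N1-C5 look like? 98% into the stretch of the path in which the bonds change, the electronic energy at B3LYP-D3(BJ)/def2-SVP in the gas phase stands at 37.2 kcal/mol below the complex of the two partners; N4-C9 is 1.55 Å long (bond order 0.98), N1-C5 is 1.49 Å long (0.99).

The point at 98% of that stretch is not the path's end: its energy stands 13.5 kcal/mol above the minimum at the product end of the path. The whole step has a reaction energy in electronic energy between the minima at the two ends of the path at B3LYP-D3(BJ)/def2-SVP in the gas phase that comes to -50.7 kcal/mol.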